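What does the drawing settle before any energy is asked for? The reaction is `C=C/C=C/[c:5]1o[cH:7][cH:3][cH:4]1.CCC[CH:9]=[O:8]>>C=C/C=C/[C@@:5]12O[C@@H:7]([CH:3]=[CH:4]1)[O:8][C@H:9]2CCC`. On the left, C5 and C7 are the two carbons bonded to the oxygen of the five-membered ring. C5 carries the four-carbon chain with its two double bonds, and C7 carries a hydrogen. C3 and C4 lie between them. In the aldehyde, C9 carries a hydrogen and the propyl group, and O8 is its double-bonded oxygen. The substituted ring carbon C5 meets C9, and C7 meets O8.

The step drawn here, read from left to right, is a hetero-Diels-Alder reaction of a diene with a heterodienophile.

What has to change? C5-C9 and C7-O8 are new bonds, and C9-O8 drops to a single bond. In the ring, C5-C4 and C3-C7 drop to single bonds, and C4-C3 rises to a double bond. At the saddle point the reacting atoms form a ring of six atoms, and the arrangement is endo, with propyl as the reference group.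

The saddle point and the minima on both sides were optimised at B3LYP-D3(BJ)/def2-SVP. Every other level named here is a single point on those structures. How high is the barrier, what is the energy of the whole step, and how far do these numbers depend on the level? The drawing alone leaves these questions open.

Unless something else is named, barriers are counted from the separated molecules and given in electronic energy, in the gas phase, at B3LYP-D3(BJ)/def2-SVP. For the saddle point, the calculation finds a barrier that comes to 29.1 kcal/mol above the separated molecules, in electronic energy at B3LYP-D3(BJ)/def2-SVP in the gas phase. For the whole step, the same structures yield a reaction energy of 13.6 kcal/mol between the separate, relaxed molecules of the two sides, in electronic energy at B3LYP-D3(BJ)/def2-SVP in the gas phase.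

What happens when the dispersion term is taken away and the basis set is kept? That single point has a barrier that comes to 36.9 kcal/mol above the separated molecules, in electronic energy at B3LYP/def2-SVP//B3LYP-D3(BJ)/def2-SVP in the gas phase. For the two ends of the step, it has a reaction energy of 21.2 kcal/mol between the separate, relaxed molecules of the two sides, in electronic energy at B3LYP/def2-SVP//B3LYP-D3(BJ)/def2-SVP in the gas phase. At B3LYP-D3(BJ)/def2-SVP, in electronic energy, the D3(BJ) dispersion term lowers the barrier, counted from the separated molecules, by 7.8 kcal/mol.

Now the basis set, with the dispersion term back in place. The next single point shows a barrier that comes to 27.5 kcal/mol above the separated molecules, in electronic energy at B3LYP-D3(BJ)/6-31G(d)//B3LYP-D3(BJ)/def2-SVP in the gas phase. Its counterpart for the whole step is a reaction energy of 11.8 kcal/mol between the separate, relaxed molecules of the two sides, in electronic energy at B3LYP-D3(BJ)/6-31G(d)//B3LYP-D3(BJ)/def2-SVP in the gas phase. In electronic energy in the gas phase, the change from B3LYP-D3(BJ)/def2-SVP to B3LYP-D3(BJ)/6-31G(d)//B3LYP-D3(BJ)/def2-SVP lowers the barrier, counted from the separated molecules, by 1.6 kcal/mol.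

What of the remaining basis set? Here the saddle point stands at a barrier that comes to 31.8 kcal/mol above the separated molecules, in electronic energy at B3LYP-D3(BJ)/def2-TZVP//B3LYP-D3(BJ)/def2-SVP in the gas phase. The same single points supply a reaction energy of 17.4 kcal/mol between the separate, relaxed molecules of the two sides, in electronic energy at B3LYP-D3(BJ)/def2-TZVP//B3LYP-D3(BJ)/def2-SVP in the gas phase. In electronic energy in the gas phase, the change from B3LYP-D3(BJ)/def2-SVP to B3LYP-D3(BJ)/def2-TZVP//B3LYP-D3(BJ)/def2-SVP raises the barrier, counted from the separated molecules, by 2.7 kcal/mol. Outside that comparison, ωB97M-V/def2-TZVP, which benchmarks usually find more accurate, gives this step a barrier of 27.6 kcal/mol and a reaction energy of +6.2 kcal/mol on the same geometries.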